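The forecaster could see the drawn structures, the bonds that change, the level and the medium, and it could see no number of the calculation: no length, no orbital energy, no barrier. The step in front of it is `O=[N+]([O-])c1cccc([C:3]#[N+:8][O-:5])c1.C[C:9]#[CH:1]>>C[c:9]1[c:3](-c2cccc([N+](=O)[O-])c2)[n:8][o:5][cH:1]1`. The step drawn here, read from left to right, is a 1,3-dipolar cycloaddition of a nitrile oxide to an alkyne. Partner A is `O=[N+]([O-])c1cccc([C:3]#[N+:8][O-:5])c1`, which bears C3, O5 and N8, and partner B is `[CH:1]#[C:9]C`, which bears C1 and C9.

What can be read off the drawing? In partner A, C3 carries an aryl ring with a nitro group in the meta position, and N8 stands between C3 and O5. In partner B, C9 carries a methyl group, and C1 is the terminal carbon of the triple bond. Two bonds form, C3-C9 and O5-C1. They close a ring of five atoms, in which the aryl group on C3 and the methyl group on C9 are neighbours.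

How long would the forming bonds be at the transition state? The forecaster reasoned that C3 would be the more reactive end of partner A. It reasoned that C3-C9 would therefore stand at the shorter distance and O5-C1 at the longer one.

How high would the barrier be? The forecaster expected the nitro group to lower the frontier orbitals of partner A and to make it a slightly better electrophilic partner. That benefit should stay limited at the meta position, and the methyl group on C9 should offset part of it. The forecaster judged that the loss of linearity in both partners would cost distortion energy and that this cost would dominate the barrier. The forecaster concluded with one estimate of the electronic barrier above the separated molecules.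

What would the transition state look like? The forecaster pictured both forming bonds as still long at that point. It concluded that the transition state would be early, given a strongly exothermic ring formation.

Now to the calculation, and first to the geometry. It locates a saddle point with a single imaginary frequency of 444i cm-1. For the carbon-carbon contact the optimised structure has a C3-C9 distance of 2.27 Å at the transition state. The forecast of 2.22 Å for C3-C9 was 0.05 Å too short, which counts as a hit. The same structure has an O5-C1 distance of 2.27 Å. The forecast of 2.62 Å for O5-C1 was 0.35 Å too long.

How far have the bonds come on the way to the product? Charges are IAO charges and bond orders are Wiberg bond orders in the IAO basis, at B3LYP-D3(BJ)/def2-SVP. The forming bonds carry C3-C9 with a bond order of 0.26 at the transition state and O5-C1 with a bond order of 0.22. Within the partners the transition state has N8-O5 with a bond order of 1.43, C3-N8 with a bond order of 2.07 and C9-C1 with a bond order of 2.59. The finished ring has a C3-C9 distance of 1.45 Å at the product end of the path and an O5-C1 distance of 1.34 Å. C3-C9 has made 22% of its change in bond order at the transition state, and O5-C1 has made 19% of its change in bond order. On average the two forming bonds stand at 20% of their change in bond order. The blind forecast that the transition state would be early holds: this is an early transition state.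

How do the two forming bonds compare? At the transition state, C3-C9 and O5-C1 are about equally far along, with a synchronicity of 0.93 at the transition state. Of the stretching of the two forming bonds in the imaginary mode, C3-C9 makes up 65%. Along the path the bonds change in one stage.

What does it cost to reach this geometry? What follows is electronic energy at ωB97M-V/def2-TZVP on geometries from B3LYP-D3(BJ)/def2-SVP in the gas phase wherever nothing else is named, with each barrier counted from the separated molecules. Each partner pays for its own distortion: the electronic distortion energy of partner B at B3LYP-D3(BJ)/def2-SVP in the gas phase, 7.4 kcal/mol, is smaller than that of partner A, 19.0 kcal/mol. Their meeting brings an electronic interaction energy of -13.7 kcal/mol between the two distorted partners at the transition state at B3LYP-D3(BJ)/def2-SVP in the gas phase.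

Which pair of frontier orbitals lies closer? The gap from the HOMO of partner B to the LUMO of partner A at B3LYP-D3(BJ)/def2-SVP, 4.4 eV, is smaller than the gap from the HOMO of partner A to the LUMO of partner B at B3LYP-D3(BJ)/def2-SVP, 8.4 eV.

What is the energy of the whole step? The conversion of the two molecules into the ring comes with a reaction energy in electronic energy between the separate, relaxed molecules of the two sides at ωB97M-V/def2-TZVP//B3LYP-D3(BJ)/def2-SVP in the gas phase that comes to -83.2 kcal/mol.

And how high is the barrier? The barrier in electronic energy above the separated molecules in the gas phase, always with the saddle point and the minima on both sides as optimised at B3LYP-D3(BJ)/def2-SVP, comes to 12.8 kcal/mol at B3LYP-D3(BJ)/def2-SVP, 18.1 kcal/mol at M06-2X/6-311+G(d,p), 16.3 kcal/mol at M06-2X/6-31G(d), 13.2 kcal/mol at PBE0-D3(BJ)/def2-SVP and 16.7 kcal/mol at ωB97M-V/def2-TZVP. The blind forecast of 14.0 kcal/mol for the barrier in electronic energy above the separated molecules at ωB97M-V/def2-TZVP//B3LYP-D3(BJ)/def2-SVP in the gas phase was 2.7 kcal/mol too low.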